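I start with what is drawn. The reactant `C[N:2]1[C:3](=O)[CH2:5][C@H:8]1C=O` holds a four-membered ring. Its ring atoms are N2, C3, C5 and C8. N2 carries a methyl group. C3 carries the ring carbonyl oxygen. C5 is a plain methylene. C8 carries one hydrogen and the formyl group. C5-C3 breaks. C8-N2 breaks. C5-C8 rises to a double bond. N2-C3 rises to a double bond. The products are `CN=C=O` and `C=CC=O`.

The step drawn here, read from left to right, is a [2+2] cycloreversion of a beta-lactam to an alkene and an isocyanate.

What will the climb cost? The forecaster reasoned that the step should run asynchronously. It thought C8-N2 was the weaker bond and expected it to stretch first. Negative charge should then build on C8, and the formyl group should take it up by conjugation. The nitrogen lone pair should feed the C3 carbonyl as the isocyanate forms. The forecaster reasoned that two sigma bonds would have to be largely broken before the pi bonds paid back. It expected that cost to remain in spite of the formyl help.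

And the end point? The forecaster thought the small ring would pay something back on opening. It expected the new conjugated product to help as well. The forecaster judged that trading two sigma bonds for two pi bonds would be costly. The products should therefore lie above the reactant.

I need an energy now. Energies are given in electronic energy at ωB97M-V/def2-TZVP//B3LYP-D3(BJ)/def2-SVP in the gas phase, unless something else is named, and a barrier is counted from the reactant at its lowest located minimum. I commit to the bare saddle point first. The calculation finds a 57.7 kcal/mol barrier in electronic energy above the reactant at its lowest located minimum at ωB97M-V/def2-TZVP//B3LYP-D3(BJ)/def2-SVP in the gas phase. The blind forecast of 48.0 kcal/mol for the barrier in electronic energy above the reactant at its lowest located minimum at ωB97M-V/def2-TZVP//B3LYP-D3(BJ)/def2-SVP in the gas phase came out 9.7 kcal/mol too low.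

Next I change the kind of energy, one term at a time. Zero-point energy comes in with a 55.0 kcal/mol barrier in electronic energy with zero-point energy above the reactant at its lowest located minimum at ωB97M-V/def2-TZVP//B3LYP-D3(BJ)/def2-SVP in the gas phase. Enthalpy comes next, with a 55.3 kcal/mol barrier in enthalpy above the reactant at its lowest located minimum at ωB97M-V/def2-TZVP//B3LYP-D3(BJ)/def2-SVP in the gas phase.

The free energy of activation is the gap in free energy between the saddle point and the reactant, the quantity that governs the rate of the step. Its harmonic form gives a 54.6 kcal/mol barrier in free energy (harmonic, 1 atm) above the reactant at its lowest located minimum at ωB97M-V/def2-TZVP//B3LYP-D3(BJ)/def2-SVP in the gas phase. Now the low modes. With their treatment changed, I get a 54.8 kcal/mol barrier in free energy (low modes after Grimme, 1 atm) above the reactant at its lowest located minimum at ωB97M-V/def2-TZVP//B3LYP-D3(BJ)/def2-SVP in the gas phase. Going from electronic energy to free energy (low modes after Grimme, 1 atm) at B3LYP-D3(BJ)/def2-SVP in the gas phase lowers the barrier, counted from the reactant at its lowest located minimum, by 3.0 kcal/mol. Then the standard state. Here I note a 54.6 kcal/mol barrier in free energy (harmonic, 1 M) above the reactant at its lowest located minimum at ωB97M-V/def2-TZVP//B3LYP-D3(BJ)/def2-SVP in the gas phase. Its partner is a 54.8 kcal/mol barrier in free energy (low modes after Grimme, 1 M) above the reactant at its lowest located minimum at ωB97M-V/def2-TZVP//B3LYP-D3(BJ)/def2-SVP in the gas phase.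

Back to electronic energy, and to the starting point of the count. The reactant end of the path is a starting point of its own, and from it I count a 57.7 kcal/mol barrier in electronic energy above the minimum at the reactant end of the path at ωB97M-V/def2-TZVP//B3LYP-D3(BJ)/def2-SVP in the gas phase.

One question remains, the end point. The separated products come with a 15.5 kcal/mol reaction energy in electronic energy between the separate, relaxed molecules of the two sides at ωB97M-V/def2-TZVP//B3LYP-D3(BJ)/def2-SVP in the gas phase. The blind forecast of 10.0 kcal/mol for the reaction energy in electronic energy between the separate, relaxed molecules of the two sides at ωB97M-V/def2-TZVP//B3LYP-D3(BJ)/def2-SVP in the gas phase came out 5.5 kcal/mol too low.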